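What strikes you first when you look at `C[N:6](C)Cc1ccc(F)cc1.N#C[CH2:4][Br:8]>>C[N+:6](C)(Cc1ccc(F)cc1)[CH2:4]C#N.[Br-:8]`? The forecaster thought of the nitrogen N6 attacking the methylene carbon C4 and pushing the bromine out as bromide. The step drawn here, read from left to right, is a Menshutkin reaction (an amine with an alkyl halide). Partner A is `C[N:6](C)Cc1ccc(F)cc1`, which bears N6, and partner B is `N#C[CH2:4][Br:8]`, which bears C4 and Br8.

Read the drawing with me for a moment. N6 carries two methyl groups and a benzyl group, and the ring of that benzyl group carries a fluorine. C4 carries the cyano group and Br8. The new bond is N6-C4, and C4-Br8 is lost. You start from two neutral molecules and you finish with a formal positive charge on N6 and a free bromide anion.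

So how high should the barrier be, if the structures are all you have? The forecaster reasoned that charge would separate along this path and that the polar medium would stabilise the emerging ion pair. It reasoned that two methyl groups and a benzyl group should leave N6 a good nucleophile, though the benzyl arm should demand some room at nitrogen. To the forecaster, the fluorine on the ring should be too remote to matter. The forecaster argued that the cyano group should make C4 more electrophilic and should help to carry the transition state. Bromide should be a good leaving group. The forecaster concluded that these factors should keep the barrier down.

And what about the two bonds at the top of the climb? The forecaster pictured C4-Br8 stretched from its starting length by the time the nitrogen arrives. It reasoned that N6-C4 should have progressed toward its product length. What should the transition state look like overall? The forecaster judged that the activated carbon, the separating charges and a reasonably exothermic outcome should give a central transition state.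

Now let us turn to the calculation. Barriers are counted from the complex of the two partners; the geometries were optimised in that medium too; unless something else is named they are given in electronic energy, in a conductor-like polarizable continuum model of acetonitrile, at ωB97M-V/def2-TZVP//B3LYP-D3(BJ)/ma-def2-SVP (with p functions on hydrogen). How many stages does the path have? The path runs in one stage, and its saddle point has a single imaginary frequency of 430i cm-1.

How high is the climb, then? The calculation gives a barrier of 14.4 kcal/mol in electronic energy above the complex of the two partners at ωB97M-V/def2-TZVP//B3LYP-D3(BJ)/ma-def2-SVP (with p functions on hydrogen) in a conductor-like polarizable continuum model of acetonitrile. The blind forecast of 14.0 kcal/mol for the barrier in electronic energy above the complex of the two partners at ωB97M-V/def2-TZVP//B3LYP-D3(BJ)/ma-def2-SVP (with p functions on hydrogen) in a conductor-like polarizable continuum model of acetonitrile was 0.4 kcal/mol too low, which counts as a hit. From one end of the path to the other, you have a -24.2 kcal/mol reaction energy in electronic energy between the minima at the two ends of the path at ωB97M-V/def2-TZVP//B3LYP-D3(BJ)/ma-def2-SVP (with p functions on hydrogen) in a conductor-like polarizable continuum model of acetonitrile.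

Next, the geometry. For the bond that breaks, the optimised structures have C4-Br8 measuring 1.99 Å at the reactant end of the path and C4-Br8 measuring 2.40 Å at the transition state. The forecast of 2.40 Å for C4-Br8 was exactly right, which counts as a hit. For the bond that forms, you find N6-C4 measuring 2.25 Å and N6-C4 measuring 1.51 Å at the product end of the path. The blind forecast of 2.15 Å for N6-C4 at the transition state was 0.10 Å too short, which counts as a hit. The three reacting atoms span an angle N6-C4-Br8 of 171° at the transition state.

Where do the frontier orbitals of the two partners lie? Partner A has the HOMO of partner A at -5.9 eV at B3LYP-D3(BJ)/ma-def2-SVP (with p functions on hydrogen), and partner B has the LUMO of partner B at -1.8 eV at B3LYP-D3(BJ)/ma-def2-SVP (with p functions on hydrogen). The gap from the HOMO of partner A to the LUMO of partner B at B3LYP-D3(BJ)/ma-def2-SVP (with p functions on hydrogen), 4.1 eV, is smaller than the gap from the HOMO of partner B to the LUMO of partner A at B3LYP-D3(BJ)/ma-def2-SVP (with p functions on hydrogen), 7.5 eV.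

How much charge has moved at the saddle point? Charges are IAO charges and bond orders are Wiberg bond orders in the IAO basis, at B3LYP-D3(BJ)/ma-def2-SVP (with p functions on hydrogen). Partner A has given up 0.34 e of charge at the transition state, and partner B has taken up 0.34 e of charge at the transition state. Look at the nitrogen, where the calculation pairs N6 with a charge of -0.23 e at the reactant end of the path with N6 with a charge of -0.11 e at the transition state. At the bromine, you can set Br8 with a charge of -0.07 e at the reactant end of the path beside Br8 with a charge of -0.48 e at the transition state.

Last question: how far have the two bonds come? The optimised saddle point has N6-C4 with a bond order of 0.30 and C4-Br8 with a bond order of 0.52. N6-C4 has covered 30% of the way to its product bond order, and C4-Br8 has covered 45% of the way to its product bond order. On average the two forming and breaking bonds stand at 38% of their change in bond order. The blind forecast that the transition state would be central does not hold: the transition state is early.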